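What sits on the reacting atoms in `C/[CH:6]=[CH:2]/[CH:3]=[CH2:5].C/[N:8]=[CH:1]/c1ccncc1>>C[C@H:6]1[CH:2]=[CH:3][CH2:5][N:8](C)[C@H:1]1c1ccncc1`: C6 carries a methyl group, C5 is a bare methylene end, N8 carries a methyl group, and C1 carries the pyridine ring. Reading across the arrow, C6-C1 and C5-N8 are the new bonds, C2-C3 rises to a double bond, and C6-C2, C3-C5 and C1-N8 each drop to a single bond. A six-membered ring closes.

As drawn, from left to right, this step is a hetero-Diels-Alder reaction of a diene with a heterodienophile.

The transition state is endo, and the reacting atoms form a ring of six.

Note to self, the reasoning from the structures alone. The forecaster reasoned that this imine should be a weak partner, with no acid to activate it. The pyridine ring should help somewhat by lowering the imine's empty orbital. The methyl group on C6 should help by raising the diene's filled orbital, but it should also get in the way at the forming C6-C1 bond. From these points the forecaster inferred its figure for the barrier. For the overall energy the forecaster reasoned that two pi bonds would give way to two new single bonds as a ring closes, so the step should release energy. It expected the release to be smaller than in an all-carbon case, because the carbon-nitrogen pi bond to be lost should be relatively strong.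

Now to the barrier itself. The level is ωB97M-V/def2-TZVP//B3LYP-D3(BJ)/def2-SVP in the gas phase, the energies are given in electronic energy and a barrier is counted from the separated molecules, unless something else is named. The calculation gives a barrier that comes to 25.0 kcal/mol in electronic energy above the separated molecules at ωB97M-V/def2-TZVP//B3LYP-D3(BJ)/def2-SVP in the gas phase. On the height of this climb, the blind forecast of 29.0 kcal/mol for the barrier in electronic energy above the separated molecules at ωB97M-V/def2-TZVP//B3LYP-D3(BJ)/def2-SVP in the gas phase was 4.0 kcal/mol too high.

Next, the other kinds of energy for the same saddle point. Zero-point correction brings a barrier that comes to 26.9 kcal/mol in electronic energy with zero-point energy above the separated molecules at ωB97M-V/def2-TZVP//B3LYP-D3(BJ)/def2-SVP in the gas phase. Enthalpy shows a barrier that comes to 26.0 kcal/mol in enthalpy above the separated molecules at ωB97M-V/def2-TZVP//B3LYP-D3(BJ)/def2-SVP in the gas phase.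

The free energy of activation is the difference in Gibbs free energy between the saddle point and the starting molecules, at a given temperature and standard state.

The harmonic treatment yields a barrier that comes to 40.6 kcal/mol in free energy (harmonic, 1 atm) above the separated molecules at ωB97M-V/def2-TZVP//B3LYP-D3(BJ)/def2-SVP in the gas phase. Treating the low modes after Grimme yields a barrier that comes to 41.1 kcal/mol in free energy (low modes after Grimme, 1 atm) above the separated molecules at ωB97M-V/def2-TZVP//B3LYP-D3(BJ)/def2-SVP in the gas phase. With the standard state changed, the harmonic treatment has a barrier that comes to 38.7 kcal/mol in free energy (harmonic, 1 M) above the separated molecules at ωB97M-V/def2-TZVP//B3LYP-D3(BJ)/def2-SVP in the gas phase. The Grimme treatment then has a barrier that comes to 39.2 kcal/mol in free energy (low modes after Grimme, 1 M) above the separated molecules at ωB97M-V/def2-TZVP//B3LYP-D3(BJ)/def2-SVP in the gas phase.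

All of that counts from the separated molecules. The other zero is the complex of the two partners. From there the calculation has a barrier that comes to 27.3 kcal/mol in electronic energy above the complex of the two partners at ωB97M-V/def2-TZVP//B3LYP-D3(BJ)/def2-SVP in the gas phase. The same zero gives a barrier that comes to 32.6 kcal/mol in free energy (harmonic, 1 M) above the complex of the two partners at ωB97M-V/def2-TZVP//B3LYP-D3(BJ)/def2-SVP in the gas phase.

Last, where the step leads. The path shows a reaction energy that comes to -20.4 kcal/mol in electronic energy between the minima at the two ends of the path at B3LYP-D3(BJ)/def2-SVP in the gas phase. It also shows a reaction energy that comes to -23.1 kcal/mol in electronic energy between the minima at the two ends of the path at ωB97M-V/def2-TZVP//B3LYP-D3(BJ)/def2-SVP in the gas phase. The two sides show a reaction energy that comes to -29.8 kcal/mol in electronic energy between the separate, relaxed molecules of the two sides at ωB97M-V/def2-TZVP//B3LYP-D3(BJ)/def2-SVP in the gas phase. The blind forecast of -21.0 kcal/mol for the reaction energy in electronic energy between the separate, relaxed molecules of the two sides at ωB97M-V/def2-TZVP//B3LYP-D3(BJ)/def2-SVP in the gas phase was 8.8 kcal/mol too high.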